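Which groups sit on the reacting atoms of `FC(F)(F)/[CH:5]=[CH:2]/[CH:4]=[CH:6]/CCC[CH:1]=[CH2:3]>>FC(F)(F)[C@H:5]1[CH2:3][C@@H:1]2CCC[C@H:6]2[CH:4]=[CH:2]1`? C5, one end of the chain C5, C2, C4, C6, carries the trifluoromethyl group. C6, the other end, carries a three-carbon tether. That tether ends at C1, which is doubly bonded to the methylene end C3. Two bonds form, C6-C1 and C5-C3. C4-C2 rises to a double bond, while C6-C4, C2-C5 and C1-C3 each drop to a single bond. The product as drawn holds a six-membered ring fused to a five-membered ring.

The step drawn here, read from left to right, is an intramolecular Diels-Alder reaction.

The saddle point on this path has a trans ring fusion. What could be expected from the structures alone? The forecaster reasoned that the trifluoromethyl group would lower the frontier orbitals of the chain and give only a small acceleration. It reasoned that the tether would hold the two ends together, but that the trans approach would twist it. The forecaster expected a climb somewhat below that of two separate unactivated partners. The forecaster reasoned that trading two pi bonds for two sigma bonds should release energy strongly. It expected the trans-fused rings and the lost conjugation of the chain to temper that release.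

Before any number, a convention has to be fixed: unless something else is named, barriers are counted from the reactant at its lowest located minimum and given in electronic energy, in the gas phase, at ωB97M-V/def2-TZVP//B3LYP-D3(BJ)/def2-SVP. How high, then, is the saddle point? The step faces a barrier of 27.2 kcal/mol in electronic energy above the reactant at its lowest located minimum at ωB97M-V/def2-TZVP//B3LYP-D3(BJ)/def2-SVP in the gas phase. The blind forecast of 27.0 kcal/mol for the barrier in electronic energy above the reactant at its lowest located minimum at ωB97M-V/def2-TZVP//B3LYP-D3(BJ)/def2-SVP in the gas phase lies 0.2 kcal/mol under the calculated value and counts as a hit.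

Is bare electronic energy the right quantity to quote? With zero-point energy the step shows a barrier of 28.2 kcal/mol in electronic energy with zero-point energy above the reactant at its lowest located minimum at ωB97M-V/def2-TZVP//B3LYP-D3(BJ)/def2-SVP in the gas phase. At B3LYP-D3(BJ)/def2-SVP in the gas phase, electronic energy with zero-point energy in place of electronic energy moves the barrier, counted from the reactant at its lowest located minimum, by 1.0 kcal/mol: the two values count as about the same. In enthalpy the step has a barrier of 26.7 kcal/mol in enthalpy above the reactant at its lowest located minimum at ωB97M-V/def2-TZVP//B3LYP-D3(BJ)/def2-SVP in the gas phase. At B3LYP-D3(BJ)/def2-SVP in the gas phase, enthalpy in place of electronic energy moves the barrier, counted from the reactant at its lowest located minimum, by 0.5 kcal/mol: the two values count as about the same. Free energy is the next question, and the harmonic treatment brings a barrier of 31.6 kcal/mol in free energy (harmonic, 1 atm) above the reactant at its lowest located minimum at ωB97M-V/def2-TZVP//B3LYP-D3(BJ)/def2-SVP in the gas phase. At B3LYP-D3(BJ)/def2-SVP in the gas phase, free energy (harmonic, 1 atm) in place of electronic energy raises the barrier, counted from the reactant at its lowest located minimum, by 4.4 kcal/mol. The low modes can be treated after Grimme, which brings a barrier of 30.3 kcal/mol in free energy (low modes after Grimme, 1 atm) above the reactant at its lowest located minimum at ωB97M-V/def2-TZVP//B3LYP-D3(BJ)/def2-SVP in the gas phase.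

What has to be known next is the standard state. A standard state is the reference at which a free energy is quoted: for a dissolved species a fixed amount per volume, for a gas a fixed pressure. On the molar scale the harmonic route has a barrier of 31.6 kcal/mol in free energy (harmonic, 1 M) above the reactant at its lowest located minimum at ωB97M-V/def2-TZVP//B3LYP-D3(BJ)/def2-SVP in the gas phase. The route after Grimme has a barrier of 30.3 kcal/mol in free energy (low modes after Grimme, 1 M) above the reactant at its lowest located minimum at ωB97M-V/def2-TZVP//B3LYP-D3(BJ)/def2-SVP in the gas phase.

From where is the climb counted? Every figure so far starts from one reactant minimum. The path itself starts from a minimum of its own, which gives a barrier of 23.5 kcal/mol in electronic energy above the minimum at the reactant end of the path at ωB97M-V/def2-TZVP//B3LYP-D3(BJ)/def2-SVP in the gas phase.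

And where does the step lead? The path closes with a -36.9 kcal/mol reaction energy in electronic energy between the minima at the two ends of the path at B3LYP-D3(BJ)/def2-SVP in the gas phase. It also carries a -40.2 kcal/mol reaction energy in electronic energy between the minima at the two ends of the path at ωB97M-V/def2-TZVP//B3LYP-D3(BJ)/def2-SVP in the gas phase. The step as a whole shows a -36.5 kcal/mol reaction energy in electronic energy between the reactant and the product, each at its lowest located minimum at ωB97M-V/def2-TZVP//B3LYP-D3(BJ)/def2-SVP in the gas phase. The blind forecast of -34.0 kcal/mol for the reaction energy in electronic energy between the reactant and the product, each at its lowest located minimum at ωB97M-V/def2-TZVP//B3LYP-D3(BJ)/def2-SVP in the gas phase lies 2.5 kcal/mol over the calculated value.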